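Question: for the addition of methane across `C/C(N)=[NH+]/[C-](C)O`, say which bonds change, describe the transition state, and give the barrier and the energies of both sides.

How can one carbon-hydrogen bond of methane be divided between two carbon atoms that are not bonded to each other? The labelled reaction is `C/[C:4](N)=[NH+:8]/[C-:2](C)O.[CH4:5]>>C[CH:4](N)[NH:8][C:2](C)(O)[CH3:5]`. In the reactant, C2 carries a formal negative charge, a methyl group and a hydroxyl group. Its neighbour N8 carries the formal positive charge and one hydrogen, and it is drawn with a double bond to C4. C4 in turn bears a methyl group and an amino group. C2 and C4 are thus the two outer atoms of a three-atom unit with N8 in the middle. Methane offers C5 and H5.

Three bonds change as drawn. C5-H5 breaks. C2-C5 forms, which gives C2 a second methyl group. C4-H5 forms, which makes C4 a saturated carbon. The product `C[CH:4](N)[NH:8][C:2](C)([CH3:5])O` is one neutral molecule. The reacting atoms C2, N8, C4, H5 and C5 make up a ring of five atoms at the transition state.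

Where does H5 sit between its two carbon atoms, and how close has C5 come to C2? The calculation gives for the heavy-atom contact C2-C5 at 2.61 Å at the transition state. For the hydrogen, C4-H5 at the transition state, 1.36 Å, is shorter than C5-H5, 1.45 Å.

How far has each bond changed at the saddle point? A definition is needed here: by bond order is meant the Wiberg bond order in the IAO basis, by charge the IAO charge, at B3LYP-D3(BJ)/def2-SVP on the data set's geometries. On the two new bonds the calculation finds that at the transition state, C2-C5 is less advanced than C4-H5. In shares, C4-H5 has made 53% of its change in bond order at the transition state, and C2-C5 has made 27% of its change in bond order. For the methane bond, C5-H5 has made 52% of its change in bond order. On the position of the saddle point between the two sides, this is a central transition state.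

What charge does the methyl carbon carry while it is held by neither partner at full bond order? The calculation puts -0.63 e on C5 at the transition state, beside 0.31 e on C2.

How high is the barrier? On the convention: what follows is electronic energy at B3LYP-D3/TZVP in the gas phase wherever nothing else is named, with each barrier counted from the separate reactants, each as the data set optimised it on its own. The RGD1 data set reports no path followed from this saddle point at a DFT level; it assigned the saddle point to this reaction with a trained classifier; the energies, at B3LYP-D3/TZVP, are the set's own, and the bond orders and charges are ours, at B3LYP-D3(BJ)/def2-SVP on the set's geometries. The calculation gives a barrier in electronic energy at B3LYP-D3/TZVP in the gas phase (above the separate reactants, each as the data set optimised it on its own) that comes to 37.9 kcal/mol. How do the two sides compare? The calculation gives a reaction energy in electronic energy at B3LYP-D3/TZVP in the gas phase (between the molecules of the two sides, each as the data set optimised it on its own) that comes to -42.9 kcal/mol. For the way back, the loss of methane from the product, the calculation gives a reverse barrier in electronic energy at B3LYP-D3/TZVP in the gas phase (above the product as the data set optimised it on its own) that comes to 80.8 kcal/mol. A second calculation, at the more reliable ωB97M-V/def2-TZVP//B3LYP-D3(BJ)/def2-SVP and with each molecule at its lowest located minimum, gives this step a forward barrier of 28.5 kcal/mol.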